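`O/[CH:9]=[CH:4]/[NH2:8].N[CH:1]=[CH2:7]`

Start with the ring in which the bonds change: at the saddle point the reacting atoms H8, N8, C4, C9, C1 and C7 form a ring of six atoms. Where do they come from? One molecule is `O/[CH:9]=[CH:4]/[NH2:8]`, the other is `N[CH:1]=[CH2:7]`, and the product is `[H]/[N:8]=[CH:4]\[CH:9](O)[CH:1](N)[CH3:7]`.

Walk round the ring with me. C9-C1 forms and joins the two molecules. C7-H8 forms, and you get a methyl group at C7. N8-H8 breaks. What happens to the bonds in between? C4-N8 rises to a double bond. C9-C4 drops to a single bond. C1-C7 drops to a single bond. You can read all of that off the drawn structures.

What you cannot read off them is the height of the barrier, and here you need a convention: energies are given in electronic energy at B3LYP-D3(BJ)/def2-SVP in the gas phase, unless something else is named, and a barrier is counted from the separated molecules. The saddle point and the minima on both sides were optimised at B3LYP-D3(BJ)/def2-SVP; each of the other two levels is a single point on those structures.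

Now the open questions. Which way does the barrier move when you leave the geometry's own level, and by how much? Take the shifts one level at a time. In the calculation, going from B3LYP-D3(BJ)/def2-SVP to B3LYP/def2-SVP//B3LYP-D3(BJ)/def2-SVP, in electronic energy in the gas phase, raises the barrier, counted from the separated molecules, by 6.8 kcal/mol. And the other level? Here going from B3LYP-D3(BJ)/def2-SVP to M06-2X/def2-TZVP//B3LYP-D3(BJ)/def2-SVP, in electronic energy in the gas phase, raises the barrier, counted from the separated molecules, by 8.7 kcal/mol.

How high, then, are the barriers themselves? At the geometry's own level the computed result is a barrier of 21.3 kcal/mol in electronic energy above the separated molecules at B3LYP-D3(BJ)/def2-SVP in the gas phase. Next you have a barrier of 28.2 kcal/mol in electronic energy above the separated molecules at B3LYP/def2-SVP//B3LYP-D3(BJ)/def2-SVP in the gas phase. The third value for this saddle point is a barrier of 30.0 kcal/mol in electronic energy above the separated molecules at M06-2X/def2-TZVP//B3LYP-D3(BJ)/def2-SVP in the gas phase.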